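Structures first, for later me: `Clc1cc(F)c(cc1O[CH:1](C)C)/N=c1/n2n(c(s1)=S)CCCC2.[N:8]1(C(c2ccccc2C1=O)=O)[O:6]>>c1(F)c(/N=c2\sc(n3CCCCn32)=S)cc(c(Cl)c1)O[C:1](C)C.O=C1[N:8]([OH:6])C(c2ccccc21)=O`. On the left stands the substrate. Its C1 is the central carbon of an isopropyl group, so C1 carries two methyl groups, H1 and the ether oxygen. That oxygen sits on a benzene ring that also bears a chlorine and a fluorine. Next to it stands the phthalimide oxyl, with the radical on O6, and O6 is bonded to the imide nitrogen N8. On the right, C1 is the radical carbon and O6 carries the former H1. So H1-O6 forms and C1-H1 breaks.

The drawing shows a hydrogen atom transfer to the phthalimide N-oxyl radical.

The forecaster was given the drawings, the changing bonds, the method and what was asked, but no number. The forecaster reasoned that the two methyl groups and the oxygen lone pair would stabilise the radical at C1. The forecaster thought that donation would be somewhat weaker because the ring would share the same lone pair. The forecaster expected the new oxygen-hydrogen bond to be somewhat weaker than the carbon-hydrogen bond broken. The step should then be mildly endothermic, and the forecaster inferred a somewhat late transition state. The forecaster argued that polar charge transfer to the electrophilic oxygen should lower the barrier a little. The forecaster guessed one value for the electronic barrier. The forecaster pictured H1 past the midpoint toward O6 in the transition state. It expected a stretched C1-H1 bond and a short H1-O6 bond there, and it guessed one length for each.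

Now the calculation. Behind both geometries and energies stands OrbMol v2 (a neural network potential). The potential approximates ωB97M-V with def2-TZVPD. The electronic energies were corrected by a small network taught on similar steps at the potential's target DFT level. One convention to keep in mind: barriers count from the complex of both partners, as gas-phase electronic energy.

The step costs a 23.5 kcal/mol barrier. The blind forecast of 12.5 kcal/mol for the barrier was 11.0 kcal/mol too low. The two minima come with an energy of reaction of 13.5 kcal/mol, from one end of the path to the other, the products staying together as one complex. Just one starting arrangement and conformer of the partners was followed.

On to the geometry. N8-O6 is drawn single on both sides. Its computed lengths are N8-O6 at 1.25 Å at the start of the path, N8-O6 at 1.33 Å in the transition state and N8-O6 at 1.37 Å at the product end.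

The carbon side comes next. The reactant has C1-H1 measuring 1.09 Å at the reactant end of the path, and the saddle point has C1-H1 measuring 1.31 Å in the transition structure. The forecast of 1.31 Å for C1-H1 proved right to the printed digit.

Then the oxygen side. The product has H1-O6 at 0.99 Å in the path's last minimum, and the saddle point shows H1-O6 at 1.25 Å at the saddle point. The forecast of 1.19 Å for H1-O6 proved 0.06 Å too short. Zero-point energy is left out of the electronic energies, and a hydrogen moves in this step.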